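`N[O:4][C:7](=O)[C@H:6](O)[CH:5]=O`

Four atoms carry this step: O4, C5, C6 and C7. At the saddle point they form a ring of four reacting atoms. I start from `N[O:4][C:7](=O)[C@H:6](O)[CH:5]=O` and read the connections. O4 bears the amino group and is bonded to the ester carbonyl carbon C7. C7 is bonded to C6, the carbon with the hydroxyl group. C6 is bonded to C5, the aldehyde carbon. That is a chain, O4 to C7 to C6 to C5.

Now the products, `O=[C:7]=[CH:6]O` and `N[O:4][CH:5]=O`. O4 ends up on C5. So C5-O4 forms. C5 has left C6, so C6-C5 breaks. O4 has left C7, so C7-O4 breaks. What remains between C6 and C7? The bond C6-C7 rises to a double bond. I commit to that bookkeeping: one bond forms, two break, one molecule becomes two. The aminooxy group has moved from one carbonyl carbon to the other, and the formyl carbon goes with it.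

The geometries come next. The saddle point and the minima on both sides of it were optimised at B3LYP-D3(BJ)/def2-SVP in the gas phase. Every other level is a single point on those geometries. How high is the barrier at the geometry's own level? What do the other levels make of the same saddle point? How does the reaction energy come out at each?

Before any energy I fix the convention: unless something else is named, an energy here is an electronic energy at B3LYP-D3(BJ)/def2-SVP in the gas phase, and a barrier is counted from the minimum at the reactant end of the path.

Barriers now. In the calculation, on the geometries optimised at B3LYP-D3(BJ)/def2-SVP, the saddle point's and those of the minima on both sides, the barrier in electronic energy above the minimum at the reactant end of the path in the gas phase comes to 65.7 kcal/mol at B3LYP-D3(BJ)/def2-SVP, 66.2 kcal/mol at B3LYP/def2-SVP, 70.8 kcal/mol at M06-2X/def2-TZVP and 70.7 kcal/mol at ωB97M-V/def2-TZVP.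

Reaction energies get their own pass, in the same order of levels. The geometry's own level yields a reaction energy of 26.6 kcal/mol in electronic energy between the minima at the two ends of the path at B3LYP-D3(BJ)/def2-SVP in the gas phase. With the dispersion term left out I find a reaction energy of 24.4 kcal/mol in electronic energy between the minima at the two ends of the path at B3LYP/def2-SVP//B3LYP-D3(BJ)/def2-SVP in the gas phase. The next single point has a reaction energy of 27.8 kcal/mol in electronic energy between the minima at the two ends of the path at M06-2X/def2-TZVP//B3LYP-D3(BJ)/def2-SVP in the gas phase. The last one has a reaction energy of 27.9 kcal/mol in electronic energy between the minima at the two ends of the path at ωB97M-V/def2-TZVP//B3LYP-D3(BJ)/def2-SVP in the gas phase.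

Now the shifts of the barrier against the geometry's own level. The dispersion term is a separate matter: at B3LYP-D3(BJ)/def2-SVP, in electronic energy, the D3(BJ) dispersion term moves the barrier, counted from the minimum at the reactant end of the path, by 0.4 kcal/mol, which counts as about the same. Then the two other levels, one by one. Set against B3LYP-D3(BJ)/def2-SVP, M06-2X/def2-TZVP//B3LYP-D3(BJ)/def2-SVP raises the barrier, counted from the minimum at the reactant end of the path, by 5.1 kcal/mol, both in electronic energy in the gas phase. Set against B3LYP-D3(BJ)/def2-SVP, ωB97M-V/def2-TZVP//B3LYP-D3(BJ)/def2-SVP raises the barrier, counted from the minimum at the reactant end of the path, by 4.9 kcal/mol, both in electronic energy in the gas phase.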